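Question: what becomes of the five-membered ring on the pyridine ring of this molecule, and how do its bonds change on the way to the products?

At the reactant end of the path the structure is `N#Cc1ccc(-c2cc[c:9](-[c:5]3[n:3][o:6][c:1](=O)[o:4]3)cn2)cc1`. C9 is a carbon atom of the pyridine ring, and it carries C5 of the five-membered ring. That ring runs C5, N3, O6, C1, O4 and back to C5, with a double bond between N3 and C5 and a carbonyl oxygen on C1. A benzene ring with a cyano group is attached to the pyridine ring at the carbon next to the ring nitrogen.

The step as drawn is `N#Cc1ccc(-c2cc[c:9](-[c:5]3[n:3][o:6][c:1](=O)[o:4]3)cn2)cc1>>N#Cc1ccc(-c2cc[c:9]([N:3]=[C:5]=[O:4])cn2)cc1.O=[C:1]=[O:6]`. As drawn, from left to right, this step is a loss of carbon dioxide from a dioxazolone to an isocyanate (the Lossen type).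

Comparing the two sides, C9-C5 breaks, N3-O6 breaks, C1-O4 breaks and C9-N3 forms. Three bonds break and one forms, so C9 ends up bound to N3 in place of C5. C5-O4 rises to a double bond in the isocyanate, and O6-C1 rises to a double bond in carbon dioxide. The atoms C1 and O6 leave with the carbonyl oxygen as carbon dioxide. Open are the height of the barrier, the place of the transition state and the sequence of the bond changes.

On the conventions, barriers are counted from the minimum at the reactant end of the path; unless something else is named they are given in electronic energy, in the gas phase, at B3LYP-D3(BJ)/def2-SVP. For the bonds, the bond orders are of Wiberg's kind, in the IAO basis.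

Along the path the atoms to watch are C9, C5, N3, O6, C1 and O4: at 3% of the stretch of the path in which the bonds change the electronic energy at B3LYP-D3(BJ)/def2-SVP in the gas phase is 12.1 kcal/mol above the minimum at the reactant end of the path, with C9-N3 at 2.40 Å (bond order 0.01), C9-C5 at 1.50 Å (0.99), N3-O6 at 1.46 Å (0.95), C1-O4 at 1.54 Å (0.81). The path has a single stage.

Where does the transition state lie? The transition state comes at 37% of the stretch of the path in which the bonds change. How high does the path stand at that point? The climb comes out as a barrier of 42.2 kcal/mol in electronic energy above the minimum at the reactant end of the path at B3LYP-D3(BJ)/def2-SVP in the gas phase, next to a barrier of 44.9 kcal/mol in electronic energy above the minimum at the reactant end of the path at ωB97M-V/def2-TZVP//B3LYP-D3(BJ)/def2-SVP in the gas phase. How far have the bonds come there? Judged by how far the bond changes have come at the transition state, 45% on average (under 40% early, over 60% late), the transition state is central; the per cent of the stretch says where it lies on the way, which is another measure. Which of the four bonds has come further at that point? At the transition state, C1-O4 is further along than C9-N3, and at the transition state, C9-C5 is less advanced than N3-O6.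

Do the bonds change together or one after the other? Along the path C1-O4 changes before C9-N3, and along the path N3-O6 changes before C9-N3. Likewise, along the path C9-C5 lags behind C1-O4, and along the path C9-C5 lags behind N3-O6.

Then C9-N3 and C9-C5 are the bonds to read: at 98% of the stretch of the path in which the bonds change the electronic energy at B3LYP-D3(BJ)/def2-SVP in the gas phase is 15.5 kcal/mol below the minimum at the reactant end of the path, with C9-N3 at 1.44 Å (bond order 0.94), C9-C5 at 2.02 Å (0.09), N3-O6 at 2.71 Å (0.00), C1-O4 at 2.58 Å (0.01). The point at 98% of that stretch is not the path's end: its energy stands 31.3 kcal/mol above the minimum at the product end of the path. The calculation gives a -46.8 kcal/mol reaction energy in electronic energy between the minima at the two ends of the path at B3LYP-D3(BJ)/def2-SVP in the gas phase.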